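`C[C:9](C)([C:2](N)=[N+:6]=[CH-:3])[CH3:5]`

One bond forms, C5-C3, and one breaks, C5-C9, and we write the whole step as `C[C:9](C)([C:2](N)=[N+:6]=[CH-:3])[CH3:5]>>C[C:9](C)=[C:2](N)/[N:6]=[CH:3]\[CH3:5]`. Both sides hold the same atoms: six carbons and two nitrogens. One molecule goes in and one comes out. On the left, C9 has four carbon neighbours: the methyl carbon C5, two other methyl groups and C2. C2 also carries the amino group and is doubly bound to N6, and N6 is doubly bound to C3, which bears one hydrogen. The formal charges are a plus on N6 and a minus on C3. On the right, C5 is a methyl carbon on C3, and C9 keeps C2 and the two other methyl groups. The amino group stays on C2. The drawn structure carries no formal charges on this side. Alongside these two, C2-C9 rises to a double bond and C2-N6 drops to a single bond. The atoms C9, C2, N6 and C3 form a chain, and C5 goes from one end of it to the other.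

We need energies and bond orders now, and two conventions come with them: energies are given in electronic energy at B3LYP-D3(BJ)/def2-SVP in the gas phase, unless something else is named, and a barrier is counted from the minimum at the reactant end of the path, and the bond orders are of Wiberg's kind, in the IAO basis. The path runs in one stage. Where does the transition state lie? The transition state lies at 42% of the stretch of the path in which the bonds change. And what kind of transition state is it? Judged by how far the bond changes have come, the transition state is central. At the transition state we look at C5, C9 and C3: 42% into the stretch of the path in which the bonds change, the electronic energy at B3LYP-D3(BJ)/def2-SVP in the gas phase stands at 56.3 kcal/mol above the minimum at the reactant end of the path; C5-C3 is 2.28 Å long (bond order 0.42), C5-C9 is 2.14 Å long (0.49). How high is that saddle point? The climb comes out as a barrier in electronic energy above the minimum at the reactant end of the path at B3LYP-D3(BJ)/def2-SVP in the gas phase that comes to 56.3 kcal/mol. Beside it stands a barrier in electronic energy above the minimum at the reactant end of the path at ωB97M-V/def2-TZVP//B3LYP-D3(BJ)/def2-SVP in the gas phase that comes to 59.3 kcal/mol.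

Then we return to C5 and the bonds C5-C3 and C5-C9: 99% into the stretch of the path in which the bonds change, the electronic energy at B3LYP-D3(BJ)/def2-SVP in the gas phase stands at 7.5 kcal/mol above the minimum at the reactant end of the path; C5-C3 is 1.75 Å long (bond order 0.95), C5-C9 is 2.55 Å long (0.02). The point at 99% of that stretch is not the path's end: its energy stands 37.5 kcal/mol above the minimum at the product end of the path. The step has a -30.0 kcal/mol reaction energy in electronic energy between the minima at the two ends of the path at B3LYP-D3(BJ)/def2-SVP in the gas phase.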